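Note to self, pair to keep straight: one ring, `C[c:2]1[cH:9][cH:6][c:5](C)o1`, meets two alkenes, `[CH2:8]=[CH:4]C=O` in the formyl member and `[CH2:8]=[CH:4][N+](=O)[O-]` in the nitro member. Methyl groups sit on C2 and C5, the two ring carbons that take new bonds. C2-C8 forms at the bare methylene end of the alkene, and C5-C4 forms at the other alkene carbon. C4 carries the group that varies. The one change therefore sits directly on an atom that takes a new bond, and everything else stays the same. Inside the ring, C9-C6 rises to a double bond, while C2-C9 and C6-C5 drop to single bonds. C8-C4 drops to a single bond as well. The reacting atoms form a ring of six atoms, endo in both members.

The forecaster reasoned that the barrier would depend on how strongly the group polarizes the alkene and how well it stabilizes negative charge on C4. The forecaster judged nitro to be the much stronger acceptor, with a formal positive nitrogen directly on C4. The forecaster expected the nitro member to have the lower barrier, and it also guessed the size of the gap.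

Barriers are counted from the separated molecules; unless something else is named they are given in electronic energy, in the gas phase, at ωB97M-V/def2-TZVP//B3LYP-D3(BJ)/def2-SVP. Concerning the ordering of the two members, the blind forecast that the nitro member would have the lower barrier holds: the barrier in electronic energy above the separated molecules at ωB97M-V/def2-TZVP//B3LYP-D3(BJ)/def2-SVP in the gas phase for the formyl member, 16.3 kcal/mol, is higher than that for the nitro member, 12.3 kcal/mol. The blind forecast of 3.0 kcal/mol for the gap by which the nitro member would lie below the other, both barriers taken in electronic energy above the separated molecules at ωB97M-V/def2-TZVP//B3LYP-D3(BJ)/def2-SVP in the gas phase, came out 1.0 kcal/mol too small, which counts as a hit. In the calculation, the barrier in electronic energy above the separated molecules at ωB97M-V/def2-TZVP//B3LYP-D3(BJ)/def2-SVP in the gas phase of the nitro member lies 4.0 kcal/mol below that of the formyl member.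

Now the two transition states. By bond order is meant the Wiberg bond order in the IAO basis, by charge the IAO charge, at B3LYP-D3(BJ)/def2-SVP. The bonds to ask about now are C5-C4, at the carbon bearing the group, and C2-C8. Taking these one member at a time, at the transition state of the formyl member, C2-C8 is further along than C5-C4, and at the transition state of the nitro member, C2-C8 is further along than C5-C4. The two members are about the same in the mean share of their change in bond order that the two forming bonds have made, the charge on C2 and the charge on C5, all at the transition state. How evenly do the two bonds change? The synchronicity at the transition state of the formyl member, 0.53, is smaller than that at the transition state of the nitro member, 0.65. On the carbon bearing the group, the charge on C4 at the transition state of the nitro member, -0.16 e, is more positive than that at the transition state of the formyl member, -0.25 e. The methylene end shows C8 with a charge of -0.24 e at the transition state of the formyl member and C8 with a charge of -0.26 e at the transition state of the nitro member. As for position along the path, the transition state is central in both members. At the end of the step, the reaction energy in electronic energy between the separate, relaxed molecules of the two sides at ωB97M-V/def2-TZVP//B3LYP-D3(BJ)/def2-SVP in the gas phase for the nitro member, -18.5 kcal/mol, is lower than that for the formyl member, -13.1 kcal/mol. Once more for the two barriers, the barrier in electronic energy above the separated molecules at B3LYP-D3(BJ)/def2-SVP in the gas phase for the formyl member, 11.4 kcal/mol, is higher than that for the nitro member, 7.7 kcal/mol.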